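Here is my reaction, `COC(=O)Oc1ccccc1[C:8]1=[CH:7][C:5](=[O:10])[C:4](=[O:6])[O:2]1>>COC(=O)Oc1ccccc1[C:8]([CH:7]=[C:5]=[O:10])=[O:2].[C-:4]#[O+:6]`: how high is the climb, and what does the top of the path look like?

On seeing these structures the forecaster thought of C4 as the carbon that would leave with O6 as carbon monoxide. Let us read the drawing before going on. The drawn ring has five atoms, and its members are O2, C4, C5, C7 and C8. C4 carries O6, C5 carries O10, and C8 carries the aryl ring with its carbonate group. Two bonds break, O2-C4 and C4-C5. On the way to the open chain, O2-C8 rises to a double bond, C5-C7 rises to a double bond and C7-C8 drops to a single bond, while C4-O6 rises to a triple bond. As drawn, from left to right, this step is a loss of carbon monoxide from a furan-2,3-dione to an alpha-oxoketene.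

What should the two breaking bonds look like at the top? The forecaster judged O2-C4 to be the weaker and the more polarized of the two. It reasoned that the ether oxygen O2 would leave that bond weak. The forecaster argued that partial conjugation between the two adjacent carbonyls should still support C4-C5. The forecaster expected O2-C4 to be considerably more stretched than C4-C5 at the transition state. On the energy, the forecaster reasoned that loss of a stable small molecule would ease the climb. It argued that a gain in entropy should help too. The forecaster pictured one bond as largely broken at the top and the other as partly broken. It expected the ketene and the ketone to be still unfinished there. The forecaster concluded that the transition state should be central.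

Now to the path itself. The path runs in one stage, and its saddle point has a single imaginary frequency of 282i cm-1. Take the lactone bond to begin with: the optimised structures have O2-C4 at 1.39 Å at the reactant end of the path and O2-C4 at 2.05 Å at the transition state. The forecast of 2.05 Å for O2-C4 was exactly right, which counts as a hit. The other breaking bond appears in the calculation as C4-C5 at 1.56 Å at the reactant end of the path and C4-C5 at 2.08 Å at the transition state. The forecast of 1.78 Å for C4-C5 was 0.30 Å too short.

Lengths alone leave open how far the bonding has travelled. Bond orders are Wiberg bond orders in the IAO basis and charges are IAO charges, at B3LYP-D3(BJ)/def2-SVP. The bond order of C4-C5 at the transition state, 0.36, is larger than that of O2-C4, 0.26. The carbon chain shows a bond order of 1.54 for O2-C8 at the transition state, a bond order of 1.43 for C5-C7 and a bond order of 1.22 for C7-C8. The departing unit has a bond order of 2.37 for C4-O6. The carbon that leaves carries a charge of 0.47 e on C4 at the reactant end of the path and a charge of 0.27 e on C4 at the transition state. The ring oxygen carries a charge of -0.32 e on O2 at the reactant end of the path and a charge of -0.42 e on O2 at the transition state.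

How far along are the two breaking bonds? O2-C4 stands at 73% of its change in bond order, and C4-C5 stands at 59% of its change in bond order. In the motion across the saddle point, O2-C4 makes up 37% of the stretching of the two breaking bonds in the imaginary mode, and C4-C5 makes up 63% of the stretching of the two breaking bonds in the imaginary mode. On average the two breaking bonds stand at 66% of their change in bond order at the transition state. The blind forecast that the transition state would be central does not hold: the transition state is late.

That leaves the energy. Energies are given in free energy (harmonic, 1 atm) at ωB97M-V/def2-TZVP//B3LYP-D3(BJ)/def2-SVP in the gas phase, unless something else is named, and a barrier is counted from the minimum at the reactant end of the path. Between the two ends, the calculation has a reaction energy in free energy (harmonic, 1 atm) between the minima at the two ends of the path at ωB97M-V/def2-TZVP//B3LYP-D3(BJ)/def2-SVP in the gas phase that comes to 4.8 kcal/mol. For the climb itself, it finds a barrier in free energy (harmonic, 1 atm) above the minimum at the reactant end of the path at ωB97M-V/def2-TZVP//B3LYP-D3(BJ)/def2-SVP in the gas phase that comes to 23.6 kcal/mol. The blind forecast of 31.0 kcal/mol for the barrier in free energy (harmonic, 1 atm) above the minimum at the reactant end of the path at ωB97M-V/def2-TZVP//B3LYP-D3(BJ)/def2-SVP in the gas phase was 7.4 kcal/mol too high.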